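`O=[C:6]=[CH:9]Cl.FC[CH:8]=[O:1]`

What sits on the reacting atoms? C9 carries a chlorine and a hydrogen and is doubly bonded to C6, which holds the ketene oxygen. C8 carries a hydrogen and a fluoromethyl group and is doubly bonded to O1. The reaction as drawn is `O=[C:6]=[CH:9]Cl.FC[CH:8]=[O:1]>>O=[C:6]1[C@@H:9](Cl)[C@H:8](CF)[O:1]1`. As drawn, from left to right, this step is a [2+2] cycloaddition of a ketene with a carbonyl compound to a beta-lactone. C9-C8 forms, C6-O1 forms, and C9-C6 and C8-O1 each drop to a single bond. The product has a four-membered ring.

How hard should this be? The forecaster reasoned that the crossed approach of the two molecules would be geometrically demanding. It expected that a carbonyl pi bond would have to break while a four-membered ring formed. The forecaster thought the chlorine would trim the barrier. And what of the energy released? The forecaster reasoned that two sigma bonds would replace a weak ketene pi bond and a carbonyl pi bond. It expected the ring oxygen to stabilise the product carbonyl. It also expected a price for the four-membered ring, and it judged the step clearly downhill all the same.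

Which energy is meant, though? Throughout, energies are given in electronic energy at ωB97M-V/def2-TZVP//B3LYP-D3(BJ)/def2-SVP in the gas phase, unless something else is named, and a barrier is counted from the separated molecules. How high, then, does the saddle point lie? The calculation finds an 18.4 kcal/mol barrier in electronic energy above the separated molecules at ωB97M-V/def2-TZVP//B3LYP-D3(BJ)/def2-SVP in the gas phase. The blind forecast of 31.0 kcal/mol for the barrier in electronic energy above the separated molecules at ωB97M-V/def2-TZVP//B3LYP-D3(BJ)/def2-SVP in the gas phase was 12.6 kcal/mol too high.

Is a bare electronic number enough? Zero-point motion has to be asked about next. With it the saddle point has a 20.1 kcal/mol barrier in electronic energy with zero-point energy above the separated molecules at ωB97M-V/def2-TZVP//B3LYP-D3(BJ)/def2-SVP in the gas phase. And with the thermal terms? The computed saddle point then shows a 19.3 kcal/mol barrier in enthalpy above the separated molecules at ωB97M-V/def2-TZVP//B3LYP-D3(BJ)/def2-SVP in the gas phase.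

What comes next in the line of energies? Here the saddle point stands with a 32.1 kcal/mol barrier in free energy (harmonic, 1 atm) above the separated molecules at ωB97M-V/def2-TZVP//B3LYP-D3(BJ)/def2-SVP in the gas phase. The free energy of activation is the free energy of the saddle point minus that of the starting state, and it is the barrier that enters the rate constant. Does the treatment of the softest vibrations matter? The answer is a 32.7 kcal/mol barrier in free energy (low modes after Grimme, 1 atm) above the separated molecules at ωB97M-V/def2-TZVP//B3LYP-D3(BJ)/def2-SVP in the gas phase. And the standard state? The calculation has a 30.3 kcal/mol barrier in free energy (harmonic, 1 M) above the separated molecules at ωB97M-V/def2-TZVP//B3LYP-D3(BJ)/def2-SVP in the gas phase, and beside it stands a 30.8 kcal/mol barrier in free energy (low modes after Grimme, 1 M) above the separated molecules at ωB97M-V/def2-TZVP//B3LYP-D3(BJ)/def2-SVP in the gas phase.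

Must the count begin with the two molecules apart? They can first settle into a minimum of their own. For that start the calculation yields a 23.2 kcal/mol barrier in electronic energy above the complex of the two partners at ωB97M-V/def2-TZVP//B3LYP-D3(BJ)/def2-SVP in the gas phase, and beside it stands a 26.5 kcal/mol barrier in free energy (harmonic, 1 M) above the complex of the two partners at ωB97M-V/def2-TZVP//B3LYP-D3(BJ)/def2-SVP in the gas phase. How far apart do the two starting points lie? Counted from the complex of the two partners the barrier in electronic energy at B3LYP-D3(BJ)/def2-SVP in the gas phase is 6.7 kcal/mol higher than counted from the separated molecules. Keep basis-set superposition in mind: with a double-zeta basis, partners that sit close use each other's basis functions, so the complex and the saddle point both come out a few kcal/mol too low relative to the separated molecules.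

Where does the step lead? Along the path it ends with a -33.5 kcal/mol reaction energy in electronic energy between the minima at the two ends of the path at ωB97M-V/def2-TZVP//B3LYP-D3(BJ)/def2-SVP in the gas phase, and beside it stands a -31.1 kcal/mol reaction energy in electronic energy between the minima at the two ends of the path at B3LYP-D3(BJ)/def2-SVP in the gas phase. One count remains, the one between the two sides taken apart. For it the calculation has a -39.9 kcal/mol reaction energy in electronic energy between the separate, relaxed molecules of the two sides at ωB97M-V/def2-TZVP//B3LYP-D3(BJ)/def2-SVP in the gas phase. The blind forecast of -27.0 kcal/mol for the reaction energy in electronic energy between the separate, relaxed molecules of the two sides at ωB97M-V/def2-TZVP//B3LYP-D3(BJ)/def2-SVP in the gas phase was 12.9 kcal/mol too high.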